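`C[c:1]1[n:11][cH:8][cH:6][n:10][n:3]1.C[C:5](C1CC1)=[CH2:9]>>C[C@:1]12[N:11]=[CH:8][C@H:6]([N:10]=[N:3]1)[C@@:5](C)(C1CC1)[CH2:9]2`

`C[c:1]1[n:11][cH:8][cH:6][n:10][n:3]1.C[C:5](C)=[CH2:9]>>C[C@:1]12[N:11]=[CH:8][C@H:6]([N:10]=[N:3]1)[C:5](C)(C)[CH2:9]2`

As drawn, from left to right, either reaction is a Diels-Alder reaction of an azine with an alkene or allene.

One group separates the two structures: on C5 of the alkene, the cyclopropyl member carries a cyclopropyl ring where the methyl member carries a second methyl group. C5 is an atom that gains a bond, and the changed group sits directly on it. The azine is the same in both members, a triazine ring of six atoms with C1, C6 and C8 as its carbons and N3, N10 and N11 as its nitrogens; C1 bears a methyl group, and C6 and C8 each bear one hydrogen. In each alkene, C5 is doubly bonded to C9, a methylene end, and C5 also holds one methyl group. Two bonds form, C1-C9 and C6-C5, and no bond breaks as drawn. C9-C5 drops to a single bond, as do C1-N3, C1-N11, N10-C6 and C8-C6, while N3-N10 and N11-C8 each rise to a double bond. Each product is a bridged bicycle with C1 and C6 as bridgeheads, joined by three two-atom bridges: N3-N10, N11-C8 and C9-C5. In the cyclopropyl member's product, C5 holds a methyl group and the cyclopropyl ring; in the methyl member's product, it holds two methyl groups.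

The numbers compared are barriers at B3LYP-D3(BJ)/def2-SVP in the gas phase; no lower barrier is named where the two lie within 1.0 kcal/mol; the two barriers have the same kind of zero: the separated molecules; both kinds of energy rest on the geometries computed at B3LYP-D3(BJ)/def2-SVP, and the harmonic frequencies are computed there too; the free energies are for 298.15 K, each molecule taken as an ideal gas at 1 atm; the free energy, unlike the electronic energy, counts that two separate molecules give up free motion to reach one saddle point.

For the cyclopropyl member the barrier in electronic energy is 16.1 kcal/mol, for the methyl member it is 17.6 kcal/mol; the cyclopropyl member's is the lower by 1.5 kcal/mol.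

The barriers in free energy are 32.7 kcal/mol for the cyclopropyl member and 33.2 kcal/mol for the methyl member; with 0.5 kcal/mol between the two, the barriers are too close to call.

Going from electronic energy to free energy, the barrier of the cyclopropyl member moves by +16.6 kcal/mol, that of the methyl member by +15.6 kcal/mol; the gap, the methyl member's barrier less the cyclopropyl member's, goes from +1.5 kcal/mol to +0.5 kcal/mol: a move of 1.0 kcal/mol.

Among 319 counted pairs that 277 reactions of the class form, the median size of a barrier's move is 15.9 kcal/mol, that of a gap's move 0.6 kcal/mol; 1.1 kcal/mol or less is the move of eight gaps in ten; the order that is called in electronic energy, in 193 pairs, stands in free energy in 157, is turned round in none and is too close to call in 36; the class's count takes in this pair too.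

With a further pair of the class in view, what the gap is in electronic energy serves as the estimate in free energy, and eight of ten stay within 1.1 kcal/mol of that; a barrier by itself moves by 15.9 kcal/mol in the median, at least twice as far as a gap (0.6 kcal/mol); what is counted is what the change of the kind of energy does to a pair's gap, not the error of the harmonic treatment.

The gap of this pair moves by 1.0 kcal/mol, which lies within the 1.1 kcal/mol that covers eight cases of ten; and the order that is called in electronic energy cannot be called in free energy.

How often such an estimate holds was counted on some computed cases of the class; for further cases it may hold less often.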